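Notes to self, the pair as drawn: the fluoro member `O=[C:1]1[O:11][C@@H:8]2[CH:10]=[CH:2][C@@:4]1(F)[CH:9]=[C:7]2C(F)F>>O=[C:1]=[O:11].FC(F)[c:7]1[cH:8][cH:10][cH:2][c:4](F)[cH:9]1` and the trifluoromethyl member `O=[C:1]1[O:11][C@H:8]2[CH:10]=[CH:2][C@:4]1(C(F)(F)F)[CH:9]=[C:7]2C(F)F>>O=[C:1]=[O:11].FC(F)[c:7]1[cH:8][cH:10][cH:2][c:4](C(F)(F)F)[cH:9]1`. Taken from left to right as drawn, the one reaction is a retro-Diels-Alder loss of carbon dioxide from the bicyclic adduct of a 2-pyrone and an alkyne and so is the other.

Same in both: the left-hand side is one bicyclic molecule and the right-hand side is two molecules. On the left, six carbons form a ring, C4, C2, C10, C8, C7 and C9 in that order, with C2-C10 and C9-C7 drawn double. A two-atom bridge spans C4 and C8: C1, which carries a carbonyl oxygen, and O11. On the right, C1 and O11 sit in carbon dioxide, and the six ring carbons make up a benzene ring. Two bonds break, in the fluoro member and the trifluoromethyl member alike: C4-C1 and C8-O11. No two atoms are joined on the right that were unjoined on the left; the new bonding lies in bond order. O11-C1 rises to a double bond. C4-C2, C4-C9, C10-C8 and C8-C7 gain double-bond character, and C2-C10 and C9-C7 become ring bonds of the benzene ring.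

The one change between the members is the group on C4: a fluorine atom in the fluoro member, a trifluoromethyl group, bonded through its carbon, in the trifluoromethyl member. On both sides that group sits directly on an atom whose bonds change. On the left, C4 is the bridgehead at one end of C4-C1; on the right, it is the benzene ring carbon between C2 and C9.

Reactants and products keep their gas-phase structures, and the solvent model is applied to these in a single-point calculation; lower means more negative or less positive, and a lower member is named only where the two differ by more than 1.0 kcal/mol; both reaction energies are defined alike: the difference between the separate, relaxed molecules of the two sides, with the left-hand side subtracted; only the medium changes; the reaction energies stay electronic and at B3LYP-D3(BJ)/def2-SVP. The fluoro member has a reaction energy of -52.2 kcal/mol in the gas phase, the trifluoromethyl member one of -49.5 kcal/mol; the two differ by 2.7 kcal/mol, with the fluoro member the lower. The reaction energies in a conductor-like polarizable continuum model of toluene are -50.2 kcal/mol (the fluoro member) and -47.9 kcal/mol (the trifluoromethyl member); the two differ by 2.3 kcal/mol, with the fluoro member the lower. Subtracting the fluoro member's reaction energy from the trifluoromethyl member's gives the energy of a formal exchange: the trifluoromethyl member's reaction forwards, the fluoro member's backwards. The shifts from the gas phase to the conductor-like model of toluene are +2.0 kcal/mol (the fluoro member) and +1.6 kcal/mol (the trifluoromethyl member); that takes the difference from +2.7 kcal/mol to +2.3 kcal/mol: a change of 0.4 kcal/mol. For this class the count runs over 326 pairs, which draw on 245 reactions: a pair's difference changes by a median of 0.1 kcal/mol, against 1.6 kcal/mol for a reaction energy alone, both as sizes; in eight pairs out of ten the change is 0.3 kcal/mol or less; a lower member can be named in the gas phase in 247 pairs: in the conductor-like model of toluene the same member is lower in 239, the other in none, and the call is too close in 8; this pair was itself counted. Looking ahead to the next pair of this class, estimate the difference in the conductor-like model of toluene by the one in the gas phase; eight times out of ten the two lie within 0.3 kcal/mol; of the 247 ranked pairs the ranking survives in 239; the 0.1 kcal/mol of a difference compares with 1.6 kcal/mol for a reaction energy on its own: at least double; agreement between the two settings is counted; the accuracy of the continuum model is a separate matter. This pair: a change of 0.4 kcal/mol in the difference, outside the 0.3 kcal/mol that covers eight pairs in ten; the ranking is the same both times: the fluoro member lies lower in the gas phase and in the conductor-like model of toluene.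

How often such an estimate holds was counted on some computed cases of the class; for further cases it may hold less often.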